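What does the transition state of the step `O=[C:8]1[C@@H:2]2C[C@@H](C3CC3)[C@@H:7]([CH:3]=[CH:6]2)[O:9]1>>O=[C:8]=[O:9].C1CC1[C@@H]1C[CH:2]=[CH:6][CH:3]=[CH:7]1` look like, and how high is its barrier?

The forecaster saw the structures, the bonds that change, the level and the medium, and it saw no number of the calculation, neither an energy nor a length. As drawn, from left to right, this step is a retro-Diels-Alder loss of carbon dioxide from the bicyclic adduct of a 2-pyrone and an alkene. The drawing gives the connections. Atoms C2, C6, C3 and C7 form a four-carbon stretch of a six-membered carbocycle, which is closed by a methylene carbon and the carbon that bears the cyclopropyl group. C2 and C7 are bridged by the lactone unit: C2 is bonded to the carbonyl carbon C8, C8 to the ring oxygen O9, and O9 to C7. The double bond of the carbocycle lies between C3 and C6. The cyclopropyl group stands on the saturated carbon next to C7, and neither breaking bond touches that carbon. Two bonds break, C2-C8 and C7-O9. C2-C6 and C3-C7 each rise to a double bond, C6-C3 drops to a single bond, and O9-C8 rises to a double bond. The products as drawn are `O=C=O` and `C1=CC[C@@H](C2CC2)C=C1`.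

Three questions stand open: the lengths of the two breaking bonds at the transition state, its position along the path, and the barrier. The forecaster reasoned that C7-O9 would be the weaker of the two breaking bonds. It expected this bond to stretch in a heterolysis-like way. It reasoned that partial negative charge on O9 would spread into a carboxylate-like unit. It expected C7 to take on allylic cation character from the neighbouring double bond. C7-O9 should therefore be the more advanced of the two at the transition state. The forecaster reasoned that release of a stable gas molecule would make the fragmentation strongly downhill. It reasoned that this would pull the transition state toward the reactant side. It judged that the bond stretching needed for the bridge to depart would keep the transition state central. It judged that losing carbon dioxide from this bicyclic lactone would require heating.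

Turning to the calculation, the saddle point of this path has a single imaginary frequency of 495i cm-1. C2-C8 makes up 63% of the stretching of the two breaking bonds in the imaginary mode, and C7-O9 makes up 37% of the stretching of the two breaking bonds in the imaginary mode. Each of these bonds can now be followed from the reactant to the saddle point. For the bond to the carbonyl carbon, the optimised structures have C2-C8 measuring 1.53 Å at the reactant end of the path and C2-C8 measuring 1.78 Å at the transition state. The forecast of 2.20 Å for C2-C8 was 0.42 Å too long. The carbon-oxygen bond comes next, with C7-O9 measuring 1.45 Å at the reactant end of the path and C7-O9 measuring 2.21 Å at the transition state. The forecast of 2.05 Å for C7-O9 was 0.16 Å too short.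

How far has each bond come at the saddle point? By bond order is meant the Wiberg bond order in the IAO basis, by charge the IAO charge, at B3LYP-D3(BJ)/def2-SVP. The bond order of C2-C8 at the transition state, 0.60, is larger than that of C7-O9, 0.26. At that point the ring carries C2-C6 with a bond order of 1.27 at the transition state, C3-C7 with a bond order of 1.44 and C6-C3 with a bond order of 1.44. The bridge carries O9-C8 with a bond order of 1.51. C2-C8 has covered 36% of the way to its product bond order, and C7-O9 has covered 71% of the way to its product bond order. On average the two breaking bonds stand at 54% of their change in bond order, with a synchronicity of 0.68 at the transition state. The blind forecast that the transition state would be central holds: the transition state is central. The path has a single stage.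

Now the energies. Unless the sentence names something else, read every energy as free energy (low modes after Grimme, 1 M) at M06-2X/def2-TZVP on geometries from B3LYP-D3(BJ)/def2-SVP in the gas phase and every barrier as measured from the minimum at the reactant end of the path. For the step as a whole the calculation gives a reaction energy that comes to -11.2 kcal/mol between the minima at the two ends of the path, in free energy (low modes after Grimme, 1 M) at M06-2X/def2-TZVP//B3LYP-D3(BJ)/def2-SVP in the gas phase. As to the height of the barrier, with the saddle point and the minima on both sides kept as optimised at B3LYP-D3(BJ)/def2-SVP, the barrier in free energy (low modes after Grimme, 1 M) above the minimum at the reactant end of the path in the gas phase comes to 28.7 kcal/mol at B3LYP-D3(BJ)/def2-SVP, 28.0 kcal/mol at B3LYP/6-31G(d), 38.0 kcal/mol at M06-2X/6-31G(d), 33.6 kcal/mol at ωB97X-D/def2-TZVP and 36.2 kcal/mol at M06-2X/def2-TZVP. The blind forecast of 33.0 kcal/mol for the barrier in free energy (low modes after Grimme, 1 M) above the minimum at the reactant end of the path at M06-2X/def2-TZVP//B3LYP-D3(BJ)/def2-SVP in the gas phase was 3.2 kcal/mol too low.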